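Question: by how many distinct cycloaddition paths can `Brc1ccco1` and `N#C/C=C/Cl` combine, and what does the calculation say about their transition states and barriers?

Both partners are the same in every case. With labels, the furan is `Br[c:7]1o[cH:3][cH:9][cH:8]1` and the alkene is `N#C/[CH:2]=[CH:6]/Cl`. The furan offers its two ring carbons next to oxygen: C7, which carries bromine, and C3, which carries hydrogen. The alkene offers C2, which carries the cyano group, and C6, which carries chlorine. The fork has two branches. One is the pairing of the ends. In the two meta paths C7-C6 forms and C3-C2 forms. In the two ortho paths C7-C2 forms and C3-C6 forms. The other branch is the shape of the approach, endo or exo, for each pairing. That gives four paths: exo meta, endo ortho, exo ortho and endo meta. In all of them the reacting atoms make a ring of six at the saddle point, C8-C9 rises to a double bond, and the alkene bond between C2 and C6 drops to a single bond. The exo meta path written out is `Br[c:7]1o[cH:3][cH:9][cH:8]1.N#C/[CH:2]=[CH:6]/Cl>>N#C[C@H:2]1[C@H:3]2O[C@:7](Br)([CH:8]=[CH:9]2)[C@@H:6]1Cl`. The products are `N#C[C@H]1[C@@H]2C=C[C@@](Br)(O2)[C@@H]1Cl`, `N#C[C@@H]1[C@@H](Cl)[C@@H]2C=C[C@@]1(Br)O2`, `N#C[C@H]1[C@H](Cl)[C@@H]2C=C[C@@]1(Br)O2` and `N#C[C@@H]1[C@@H](Cl)[C@]2(Br)C=C[C@H]1O2`, in the order in which the paths were named.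

The open questions are these. How long are the two new bonds at each saddle point? How evenly do they develop? How high is each barrier from the common zero?

Geometry comes before energy. The optimised saddle point of the exo meta path has lengths of 2.02 Å for C7-C6 and 2.24 Å for C3-C2 at the transition state of the exo meta path. For the endo ortho path, C7-C2 at the transition state of the endo ortho path, 2.27 Å, is longer than C3-C6, 1.99 Å. For the exo ortho path, C7-C2 at the transition state of the exo ortho path, 2.45 Å, is longer than C3-C6, 1.92 Å. For the endo meta path, C7-C6 at the transition state of the endo meta path, 2.09 Å, is shorter than C3-C2, 2.17 Å.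

For the degree of bond making, bond orders are Wiberg bond orders in the IAO basis, at B3LYP-D3(BJ)/def2-SVP. In the exo meta case, the two forming bonds have made 45% of their change in bond order on average at the transition state of the exo meta path. In the exo ortho case, the two forming bonds have made 43% of their change in bond order on average at the transition state of the exo ortho path, and at the transition state of the exo ortho path, C7-C2 is less advanced than C3-C6. On the position along the reaction coordinate, the transition state is central in all four paths. The evenness of the bond changes is ranked as follows, in rising order of the synchronicity at the transition state: the exo ortho path, 0.67; the endo ortho path, 0.81; the exo meta path, 0.87; the endo meta path, 0.94.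

Now the energies: energies are given in electronic energy at ωB97M-V/def2-TZVP//B3LYP-D3(BJ)/def2-SVP in the gas phase, unless something else is named, and a barrier is counted from the separated molecules. The exo meta path has a barrier of 20.1 kcal/mol in electronic energy above the separated molecules at ωB97M-V/def2-TZVP//B3LYP-D3(BJ)/def2-SVP in the gas phase on the exo meta path. The endo ortho path shows a barrier of 20.1 kcal/mol in electronic energy above the separated molecules at ωB97M-V/def2-TZVP//B3LYP-D3(BJ)/def2-SVP in the gas phase on the endo ortho path. For the change of pairing within the exo shape, going from the exo meta path to the exo ortho path raises the barrier in electronic energy above the separated molecules at ωB97M-V/def2-TZVP//B3LYP-D3(BJ)/def2-SVP in the gas phase by 1.3 kcal/mol, from 20.1 kcal/mol to 21.4 kcal/mol. For the change of shape within the meta pairing, the barrier in electronic energy above the separated molecules at ωB97M-V/def2-TZVP//B3LYP-D3(BJ)/def2-SVP in the gas phase of the endo meta path lies 1.1 kcal/mol above that of the exo meta path. Of the remaining pair, the barrier in electronic energy above the separated molecules at ωB97M-V/def2-TZVP//B3LYP-D3(BJ)/def2-SVP in the gas phase on the endo meta path, 21.1 kcal/mol, and that on the exo ortho path, 21.4 kcal/mol, are about the same. Across the four paths the computed barriers span a range of 1.3 kcal/mol between the lowest and the highest value of the barrier in electronic energy above the separated molecules at ωB97M-V/def2-TZVP//B3LYP-D3(BJ)/def2-SVP in the gas phase in the series.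

The product side is next. The exo meta adduct comes with a reaction energy on the exo meta path of -16.0 kcal/mol in electronic energy between the separate, relaxed molecules of the two sides at ωB97M-V/def2-TZVP//B3LYP-D3(BJ)/def2-SVP in the gas phase. The endo ortho adduct comes with a reaction energy on the endo ortho path of -16.3 kcal/mol in electronic energy between the separate, relaxed molecules of the two sides at ωB97M-V/def2-TZVP//B3LYP-D3(BJ)/def2-SVP in the gas phase.

The verdict concerns the exo meta and endo ortho paths: the barrier in electronic energy above the separated molecules at ωB97M-V/def2-TZVP//B3LYP-D3(BJ)/def2-SVP in the gas phase of the exo meta path and that of the endo ortho path lie 0.0 kcal/mol apart, which counts as about the same. In the calculation, the exo meta path and the endo ortho path lie too close to name a winner.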